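How far along its path does the saddle point of this step lie, and does the step go with the others of its class?

Begin with the drawing and read off what sits on the atoms that react: `CN(C)C(=O)[C@:7]12[CH:3]=[CH:2][C@H:10]([CH2:4][CH2:11]1)[C:8](C#N)=[C:5]2C#N>>CN(C)C(=O)[c:7]1[cH:3][cH:2][cH:10][c:8](C#N)[c:5]1C#N.[CH2:4]=[CH2:11]`. On the left stands one bicyclic molecule with the bridgehead carbons C7 and C10. C7 carries the dimethylamide group, bound through its carbonyl carbon, and has no hydrogen. C10 carries one hydrogen and no group. Next to C7 stands C5 with a cyano group, and next to C10 stands C8 with the second cyano group. C5 and C8 are bonded to each other, so the two cyano groups sit on the two carbons of one double bond. The remaining neighbours of the bridgeheads are plain: C3 and C2 hold one hydrogen each, and C4 and C11 are methylene carbons.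

As drawn, from left to right, this step is a retro-Diels-Alder loss of an alkene from a bicyclooctadiene to an arene.

Now look at the skeleton. Three two-carbon bridges join C7 to C10: C3 and C2, drawn with a double bond between them; C5 and C8, also drawn with a double bond; and C11 and C4, joined by a single bond. Two bonds break: C7-C11 and C10-C4. Each of them ties a methylene carbon to a bridgehead, the one at C7 bearing the dimethylamide group and the one at C10 bearing hydrogen. No bond forms between atoms that were apart in the reactant. The two methylene carbons leave as ethene, the second product, and C4-C11 rises to a double bond.

The six carbons left behind, C7, C3, C2, C10, C8 and C5, already make up a six-membered ring in the reactant, and that ring stays, now drawn as the arene. Around it, C7-C3, C7-C5, C2-C10 and C10-C8 gain double-bond character. C3-C2 and C8-C5, drawn double in the reactant, become bonds of the arene ring. The bonds to the dimethylamide group and to the two cyano groups stay as they are. In the product these three groups stand on the neighbouring ring carbons C7, C5 and C8, while C3, C2 and C10 each hold one hydrogen. The two breaking bonds are the ones to watch along the path from the reactant to the two products.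

Counted from the minimum at the reactant end of the path, the energies are electronic, at B3LYP-D3(BJ)/def2-SVP in the gas phase; how far a bond has come is measured by the share made of its change in Wiberg bond order from end to end of the path. 29.6 kcal/mol is the barrier, -3.8 kcal/mol the reaction energy. The saddle point has C7-C11 at 2.14 Å (bond order 0.44) and C10-C4 at 2.08 Å (bond order 0.47). There the two breaking bonds have come 52% of their way on the mean; in its class, 43 steps computed alike, the median is 50% and eight of ten lie between 49% and 50%: this step lies over the upper end of that span. Up to a reaction energy of -10.3 kcal/mol, their median, these steps make up the more downhill half, with saddle points at a median of 49%; the other half at 50%: within a point of each other: in this class the two halves do not part; this step is of the less downhill half. Over 87 classes computed alike the classes' saddle points lie at a median of 27% in the most downhill third of the classes, by their median reaction energies (-107.9 kcal/mol to -31.5 kcal/mol), of 39% in the middle third and of 51% in the third at the uphill end (-9.5 kcal/mol to +39.7 kcal/mol); this step's class, at -10.3 kcal/mol, stands in the middle third; for related steps textbooks know this direction, the more downhill the earlier the saddle point, as the Hammond postulate. Eight of ten or more of the steps of this step's class keep within one point of its median; allow for as much on a next step of the class.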